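`CC[C:3]#[N+:7][N-:2]C.C[C:6]#[CH:8]`

Which bonds change in the step below, and how does its barrier stand in two kinds of calculation and among the steps of its class? An ethyl group sits on C3 and a methyl group on N2, the two ends of the nitrile imine, and on the alkyne a methyl group sits on C6 while C8 carries a hydrogen: `CC[C:3]#[N+:7][N-:2]C.C[C:6]#[CH:8]>>CC[c:3]1[n:7][n:2](C)[cH:8][c:6]1C`. The step drawn here, read from left to right, is a 1,3-dipolar cycloaddition of a nitrile imine to an alkyne.

The nitrile imine `CC[C:3]#[N+:7][N-:2]C` is built on a chain of three atoms, C3, N7 and N2. C3 is joined to N7 by a triple bond and N7 to N2 by a single bond; N7 bears the formal positive charge and N2 the formal negative charge. N7 carries no group of its own. The alkyne `C[C:6]#[CH:8]` has its triple bond between C6 and C8, and C8 is the terminal carbon.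

Two bonds form, and each joins an end of the nitrile imine to an end of the alkyne. C3-C6 forms between the carbon bearing the ethyl group and the carbon bearing the methyl group. N2-C8 forms between the nitrogen bearing the methyl group and the terminal carbon. No bond breaks as drawn: C3, N7 and N2 stay linked in that order, and C6 stays linked to C8. C3-N7 and C6-C8, both drawn as triple bonds in the reactants, become bonds of the new ring.

The product `CC[c:3]1[n:7][n:2](C)[cH:8][c:6]1C` is a pyrazole with no formal charge drawn: a five-membered ring of C3, N7, N2, C8 and C6, in which the ethyl group on C3 stands next to the methyl group on C6, and the methyl group on N2 next to the hydrogen on C8.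

Both barriers are electronic energies in the gas phase, counted from the separated molecules, on geometries from B3LYP-D3(BJ)/def2-SVP. From B3LYP/def2-SVP to B3LYP-D3(BJ)/def2-SVP this step's barrier goes from 12.1 kcal/mol to 6.2 kcal/mol: by -5.9 kcal/mol. Of its class 103 steps are computed alike: for them that move has a median of -5.8 kcal/mol, and eight of ten lie between -7.5 kcal/mol and -4.8 kcal/mol: this step lies inside that span. A next step of this class computed alike: its barrier at B3LYP/def2-SVP plus the class's median, give or take 1.7 kcal/mol, is what to expect at B3LYP-D3(BJ)/def2-SVP: it held in eight of ten or more of these steps. For this step too the sum came within the allowance: 6.3 kcal/mol, 0.1 kcal/mol from its barrier at B3LYP-D3(BJ)/def2-SVP; taken as it is, the barrier at B3LYP/def2-SVP misses that at B3LYP-D3(BJ)/def2-SVP by 5.9 kcal/mol; this step is one of the 103 steps counted.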